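At the reactant end of the path stand two separate molecules, and every bond is still as drawn in them. One is the azide `C[N:5]=[N+:2]=[N-:3]`, a chain of three nitrogen atoms in the order N5, N2, N3, with a methyl group on N5, a positive formal charge on N2 and a negative one on N3. The other is the alkyne `C[C:4]#[C:7]c1cccc(Cl)c1`, whose triple bond joins C4 and C7; C4 carries a methyl group, and C7 carries a benzene ring with a chlorine atom on it.

The product side is drawn as `C[n:5]1[n:2][n:3][c:4](C)[c:7]1-c1cccc(Cl)c1`. It holds a new ring of five atoms beside the benzene ring. Going round that new ring one meets N5, N2, N3, C4 and C7, and both formal charges are gone. The methyl groups stay on N5 and C4, and the benzene ring stays on C7, so the nitrogen with the methyl group is joined to the carbon with the benzene ring. No atom leaves: the drawn product holds every atom of both molecules. Two bonds form, N5-C7 and N3-C4. N5-N2, N2-N3 and C7-C4 stay as links of the drawn ring.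

The step drawn here, read from left to right, is a 1,3-dipolar cycloaddition of an azide to an alkyne.

Two conventions come before the first values. Energies are given in electronic energy at B3LYP-D3(BJ)/def2-SVP in the gas phase and a barrier is counted from the complex of the two partners, unless something else is named. Bond orders are Wiberg bond orders in the IAO basis. The atoms to look at on the climb are N5 with C7, and N3 with C4. Once 25% of the stretch of the path in which the bonds change lies behind, the electronic energy at B3LYP-D3(BJ)/def2-SVP in the gas phase has come to 21.7 kcal/mol above the complex of the two partners; N5-C7 measures 2.27 Å (bond order 0.21), N3-C4 measures 2.19 Å (0.26).

Where does the transition state lie? The transition state is reached at 29% of the stretch of the path in which the bonds change.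

How high is the climb to that saddle point? The calculation arrives at a barrier that comes to 21.8 kcal/mol in electronic energy above the complex of the two partners at B3LYP-D3(BJ)/def2-SVP in the gas phase. Beside it stands a barrier that comes to 25.4 kcal/mol in electronic energy above the complex of the two partners at ωB97M-V/def2-TZVP//B3LYP-D3(BJ)/def2-SVP in the gas phase.

How far have the two forming bonds come at the saddle point? Early or late is judged here by the bond orders: on average the two forming bonds have come 22% of their way at the transition state (early under 40%, late over 60%), which makes it early; the place on the way, in per cent of the stretch, is a second measure. The path runs in one stage.

Then the look returns to N5-C7 and N3-C4, the two bonds that close the ring. Once 76% of the stretch of the path in which the bonds change lies behind, the electronic energy at B3LYP-D3(BJ)/def2-SVP in the gas phase has come to 18.1 kcal/mol below the complex of the two partners; N5-C7 measures 1.75 Å (bond order 0.86), N3-C4 measures 1.55 Å (1.04).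

At 76% of that stretch the path is not yet at its end: the energy there lies 46.8 kcal/mol above the minimum at the product end of the path. The whole step comes with a reaction energy of -64.9 kcal/mol in electronic energy between the minima at the two ends of the path at B3LYP-D3(BJ)/def2-SVP in the gas phase.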